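`C=[C:2]([N:7]=[C:4]=O)[C:5](=O)[OH:3]`

The bonds of this step change in a ring of six reacting atoms at the saddle point: C2, C5, O3, H3, N7 and C4. The reaction as drawn is `C=[C:2]([N:7]=[C:4]=O)[C:5](=O)[OH:3]>>O=[C:5]=[O:3].C=[C:2]1[C:4](=O)[NH:7]1`.

A carbon-carbon bond forms, a hydrogen-nitrogen bond forms, a carbon-carbon bond breaks, a hydrogen-oxygen bond breaks, a carbon-oxygen single bond becomes a double bond and a carbon-nitrogen double bond becomes a single bond: this pattern the step shares with the other members of its class, steps that start from one molecule, all from a public data set, all recomputed at one level.

In the steps of one class the same bonds change and the same ones share an atom; the members have at most 10 non-hydrogen atoms.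

What is the starting molecule? It is `C=[C:2]([N:7]=[C:4]=O)[C:5](=O)[OH:3]`, an acrylic acid with an isocyanate group on its alpha carbon. C2 is that carbon: it carries a terminal methylene group through a double bond, the nitrogen N7 and the acid carbon C5. N7 is doubly bonded to C4, and C4 is doubly bonded to its own oxygen. C5 bears a carbonyl oxygen and the hydroxyl oxygen O3, and O3 bears H3.

What becomes of the acid group? C5-C2 breaks and O3-H3 breaks. C5-O3 rises to a double bond. C5 with its two oxygens is then carbon dioxide, `O=C=O`.

Which bonds form in the remaining atoms? N7-H3 forms and C2-C4 forms, and N7-C4 drops to a single bond.

What is new in the other product? `C=[C:2]1[NH:7][C:4]1=O` has a three-membered ring of C2, C4 and N7, an aziridinone. In it N7 bears the former H3, C4 bears the carbonyl oxygen, and C2 bears the methylene group through its double bond.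

In this class one molecule passes through the saddle point; level, geometries and harmonic frequencies: B3LYP-D3(BJ)/def2-SVP; an ideal gas, 298.15 K, 1 atm; barriers count from the minimum at the reactant end of the path.

A free energy of activation holds more than the electronic barrier: the changes in zero-point energy and thermal enthalpy, and the entropy change times minus the temperature.

This step's barrier is 83.3 kcal/mol in electronic energy and 78.3 kcal/mol in free energy: a correction of -5.0 kcal/mol.

Four in five of 30 counted steps of the class show a correction from -4.2 kcal/mol to -1.8 kcal/mol, median -2.8 kcal/mol; this step's correction lies under that range.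

To estimate a further step of this class, take 2.8 kcal/mol off its electronic barrier and expect to be within 1.4 kcal/mol, as for at least four in five counted steps.

Applied here the rule yields 80.5 kcal/mol, the calculation 78.3 kcal/mol; that leaves 2.2 kcal/mol, which is outside the margin.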